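Groups at the reacting atoms come first, read straight off the drawing: `[F:8][C:2][F:3].CC(C)(c1ccccc1F)[C:9]#[CH:4]>>CC(C)(c1ccccc1F)[C:9]1=[CH:4][C@@:2]1([F:8])[F:3]`. On the left stand two molecules. The smaller is difluorocarbene: C2 carries F8 and F3 and nothing else, two bonds in all, with no hydrogen on it. The larger is a terminal alkyne, with C4 and C9 joined by the triple bond. C4 is the chain end and bears one hydrogen. C9 is the substituted end: its neighbour is a quaternary carbon holding two methyl groups and an aryl ring. That ring is a phenyl ring with a fluorine ortho to the quaternary carbon. Note to self: this aryl fluorine is unlabelled, so do not mix it up with F8 and F3.

As drawn, from left to right, this step is an addition of a singlet carbene to an alkyne (a cyclopropene forms).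

Two bonds form, C2-C4 and C2-C9, each running from the carbene carbon to one alkyne carbon. C4-C9, a triple bond on the left, is a double bond on the right. The new feature of the product is a three-membered ring of C2, C4 and C9 with the C4-C9 double bond inside it; C2 now bears F8, F3 and both new ring bonds.

The two barriers told here count from the separated molecules; in this class two molecules meet at the saddle point; all at B3LYP-D3(BJ)/def2-SVP in the gas phase, the geometries and harmonic frequencies too. Zero-point energy is what a molecule's vibrations keep at absolute zero; a barrier takes in its change from starting point to saddle point. This step's barrier goes from 5.1 kcal/mol in electronic energy to 5.8 kcal/mol with zero-point energy: by +0.7 kcal/mol. The class is counted over 94 steps: their median correction is +0.8 kcal/mol, and four in five of them fall between +0.6 kcal/mol and +0.9 kcal/mol; the step told here lies inside that range. A margin of 0.2 kcal/mol around the electronic barrier plus 0.8 kcal/mol took in at least four in five of these steps: keep it for a further step. On this step the rule predicts 5.9 kcal/mol, the calculation finds 5.8 kcal/mol, 0.1 kcal/mol away, inside the margin.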